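Bonds to sort out in `C/[N:1]=[N+:6](\C)[N-:4]C(=O)C(F)(F)F.CO[C:8](C)=[CH2:7]>>CO[C@@:8]1(C)[N:4](C(=O)C(F)(F)F)[N:6](C)[N:1](C)[CH2:7]1`: two form, N1-C7 and N4-C8, and none breaks outright.

As drawn, from left to right, this step is a 1,3-dipolar cycloaddition of an azimine to an alkene.

The left-hand molecule is the azimine, an open chain of three nitrogens, N1, N6 and N4. As drawn, N1 is double-bonded to N6, N6 carries the formal plus charge and N4 carries the formal minus charge. N1 and N6 each bear a methyl group, and N4 bears a trifluoroacetyl group through its carbonyl carbon. The right-hand molecule is the alkene, a methoxy-substituted propene: C7 is a bare methylene end, and C8 carries the methoxy group and a methyl group. Neither of these two molecules contains a ring.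

The right-hand side of the arrow holds one molecule, and it is neutral: a saturated five-membered ring of three nitrogens in a row and two carbons. N1-C7 joins the methylene end to the methyl-bearing nitrogen that had the double bond. N4-C8 joins the acylated nitrogen to the alkene carbon that carries the methoxy group. N1-N6 drops to a single bond, and C7-C8 drops to a single bond. N6 and N4 carry no formal charge in the product, and all three ring nitrogens are three-connected as drawn. C8 is now a ring carbon with four different groups on it, and the product is drawn as one configuration at that centre.

A reaction energy here is the product side's energy less the reactant side's, taken between the separate, relaxed molecules of the two sides; in this class two molecules become one; geometries, harmonic frequencies and energies are all computed at B3LYP-D3(BJ)/def2-SVP in the gas phase; 298.15 K, every species an ideal gas at 1 atm.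

The electronic reaction energy of this step, -43.1 kcal/mol, becomes -23.1 kcal/mol in free energy: the correction amounts to +20.0 kcal/mol.

+16.9 kcal/mol is the entropy term by itself: two freely moving molecules have become one, which trades translation and rotation for vibration; zero-point energy and thermal enthalpy make up the other +3.1 kcal/mol of the correction.

For the 22,021 computed steps of whatever class in which two molecules become one, the largest with 28 non-hydrogen atoms, the correction has a median of +18.1 kcal/mol, and four in five lie between +16.1 kcal/mol and +19.7 kcal/mol; so a step of no known class is estimated by its electronic reaction energy plus 18.1 kcal/mol, with 2.0 kcal/mol as the margin. The margin is too narrow for some kinds of joining, though, whose correction is only about 15 kcal/mol.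

In this one class 232 steps are counted: median correction +19.0 kcal/mol, four fifths of them between +17.4 kcal/mol and +19.8 kcal/mol; this step's own correction lies over that range.

The finer rule puts the reaction energy in free energy of a further step of the class at its electronic reaction energy plus 19.0 kcal/mol, margin 1.6 kcal/mol, as far as that range reaches from the median; what the margin covers is the correction's spread, not the error of a reaction energy.

Worked on this step, the rule by the count of molecules gives -25.0 kcal/mol; computed: -23.1 kcal/mol; 1.9 kcal/mol apart, inside the count's margin of 2.0 kcal/mol.

By the class's median, -43.1 kcal/mol plus 19.0 kcal/mol, the estimate for this step is -24.1 kcal/mol: a gap of 1.0 kcal/mol to the computed -23.1 kcal/mol, inside the class's margin of 1.6 kcal/mol; here the class's rule comes nearer; since the class's margin is the longer side of the class's range, a step beyond the end nearer the median can still lie inside that margin.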